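Start with the groups on the reacting atoms in `C/[N+:5]([O-:1])=[CH:4]/C1CC1.COC[C:2]#[C:7]C>>COC[C:2]1=[C:7](C)[C@@H:4](C2CC2)[N:5](C)[O:1]1`. C4 carries a cyclopropyl group and a hydrogen, and its double bond runs to N5, which also bears a methyl group and O1. On the other partner, C2 holds a methoxymethyl group and C7 holds a methyl group, with the triple bond between them. The step drawn here, read from left to right, is a 1,3-dipolar cycloaddition of a nitrone to an alkyne. Which bonds must form? You need C4-C7 and O1-C2, and C4-N5 drops to a single bond while C2-C7 drops to a double bond. At the transition state the reacting atoms form a ring of five atoms.

How high should the climb be? The forecaster judged the alkyne essentially unactivated, so it expected no lowering of the barrier by polarization. The forecaster reasoned that the groups on both partners would push the barrier up further. And the energy of the whole step? The forecaster reasoned that the reaction would be strongly downhill, with weak pi interactions traded for new sigma bonds. It expected the lost stabilization of the nitrone and the cost of the new ring to take back part of that gain.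

Now to the energies: unless something else is named, barriers are counted from the separated molecules and given in electronic energy, in the gas phase, at ωB97M-V/def2-TZVP//B3LYP-D3(BJ)/def2-SVP. Here the calculation gives a barrier of 14.1 kcal/mol above the separated molecules, in electronic energy at ωB97M-V/def2-TZVP//B3LYP-D3(BJ)/def2-SVP in the gas phase. The blind forecast of 23.0 kcal/mol for the barrier in electronic energy above the separated molecules at ωB97M-V/def2-TZVP//B3LYP-D3(BJ)/def2-SVP in the gas phase turned out 8.9 kcal/mol too high.

But where do you start counting? The two partners also form a complex, and that minimum is a starting point of its own. Counted from there, the climb comes out as a barrier of 19.9 kcal/mol above the complex of the two partners, in electronic energy at ωB97M-V/def2-TZVP//B3LYP-D3(BJ)/def2-SVP in the gas phase. How far apart do the two zeros lie? Counted from the complex of the two partners the barrier in electronic energy at B3LYP-D3(BJ)/def2-SVP in the gas phase is 7.9 kcal/mol higher than counted from the separated molecules. Keep basis-set superposition in mind: with a double-zeta basis, partners that sit close use each other's basis functions, so the complex and the saddle point both come out a few kcal/mol too low relative to the separated molecules.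

Now keep the structures and change the method. What do you see? Level after level on the same structures (the saddle point and the minima on both sides, from B3LYP-D3(BJ)/def2-SVP), the barrier in electronic energy above the separated molecules in the gas phase reads 9.4 kcal/mol at B3LYP-D3(BJ)/def2-SVP, 17.9 kcal/mol at B3LYP/6-31G(d), 11.8 kcal/mol at ωB97X-D/def2-SVP, 16.9 kcal/mol at ωB97X-D/def2-TZVP and 14.1 kcal/mol at ωB97M-V/def2-TZVP. Set each against the geometry's own level. For the first comparison, going from B3LYP-D3(BJ)/def2-SVP to ωB97X-D/def2-SVP//B3LYP-D3(BJ)/def2-SVP, in electronic energy in the gas phase, raises the barrier, counted from the separated molecules, by 2.4 kcal/mol. With the triple-zeta basis, going from B3LYP-D3(BJ)/def2-SVP to ωB97X-D/def2-TZVP//B3LYP-D3(BJ)/def2-SVP, in electronic energy in the gas phase, raises the barrier, counted from the separated molecules, by 7.5 kcal/mol. The older combination is the third case: going from B3LYP-D3(BJ)/def2-SVP to B3LYP/6-31G(d)//B3LYP-D3(BJ)/def2-SVP, in electronic energy in the gas phase, raises the barrier, counted from the separated molecules, by 8.5 kcal/mol.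

What about a continuum medium? The barrier, counted from the separated molecules, rises by 2.3 kcal/mol on the way from the gas phase into a conductor-like polarizable continuum model of toluene, at B3LYP-D3(BJ)/def2-SVP, in electronic energy, and the barrier, counted from the separated molecules, rises by 3.3 kcal/mol on the way from the gas phase into the SMD (solvation model based on density) continuum model of toluene, at B3LYP-D3(BJ)/def2-SVP, in electronic energy. The barrier, counted from the separated molecules, rises by 4.2 kcal/mol on the way from the gas phase into a conductor-like polarizable continuum model of acetonitrile, at B3LYP-D3(BJ)/def2-SVP, in electronic energy, and the barrier, counted from the separated molecules, rises by 4.5 kcal/mol on the way from the gas phase into the SMD (solvation model based on density) continuum model of acetonitrile, at B3LYP-D3(BJ)/def2-SVP, in electronic energy.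

Where does the step lead? The path shows a reaction energy of -39.9 kcal/mol between the minima at the two ends of the path, in electronic energy at B3LYP-D3(BJ)/def2-SVP in the gas phase. The step has a reaction energy of -42.7 kcal/mol between the minima at the two ends of the path, in electronic energy at ωB97M-V/def2-TZVP//B3LYP-D3(BJ)/def2-SVP in the gas phase. The molecules show a reaction energy of -48.9 kcal/mol between the separate, relaxed molecules of the two sides, in electronic energy at ωB97M-V/def2-TZVP//B3LYP-D3(BJ)/def2-SVP in the gas phase. The blind forecast of -38.0 kcal/mol for the reaction energy in electronic energy between the separate, relaxed molecules of the two sides at ωB97M-V/def2-TZVP//B3LYP-D3(BJ)/def2-SVP in the gas phase turned out 10.9 kcal/mol too high.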